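How high is the barrier when the amide group of this molecule turns over, and what else moves on the way to the top? The answer begins with the drawing. `C[N:1]1S(=O)(=O)c2ccccc2C(O)=[C:8]1[C:5]([NH:6][c:3]1c(-c2nn[nH]n2)ccc[cH:4]1)=[O:7]` Structures and energies were computed with OrbMol v2, a neural network potential. A benzene ring is fused to a six-membered ring that holds a sulfonyl group, and within that ring N1 carries a methyl group. C8 stands next to N1, joined by a double bond to the ring carbon that bears the hydroxyl group, and it carries the amide carbon C5. What happens here is a turn around the carbon-nitrogen bond in an N-aryl amide. The moving bond is C5-N6. C5 holds O7 and C8, while N6 holds H6 and the aryl carbon C3. One ring neighbour of C3 bears a tetrazole ring, and the other is C4.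

The drawing leaves several questions open. Which group stands on the side of O7 at each stage? Does H6 stay near N1? How far does N6 leave its plane, and does the amide bond stretch? Do the bonds on either side of C5-N6 stay still? The potential imitates ωB97M-V in def2-TZVPD. The torsions come first in the account of the shape.

C3 and H6 trade places: C3 is on the side of O7 at the start, H6 at the end. The torsion O7-C5-N6-H6 reads 109° at the transition state, against about -175° at the start and about 15° at the end. At the start the dihedral angle O7-C5-N6-C3 is about 0°, at the transition state -108°, at the end about -170°. At the saddle point both groups on N6 lean away from O7, one on each face of the carbonyl plane. The bond lengths and the geometry at nitrogen complete the picture at the axis. At the saddle point C5-N6 reads 1.43 Å; it is 1.37 Å at the start and 1.37 Å at the end. At the transition state the total of the bond angles around N6 comes to about 350°; it is 360° at the start and 360° at the end. C5-O7 is 1.21 Å at the start, 1.20 Å at the saddle and 1.21 Å at the end. Across the molecule, the amide hydrogen parts from the ring nitrogen. The distance H6···N1 passes from 2.1 Å at the start to 4.2 Å in the transition state and to 4.4 Å at the end. C8-C5 turns as well on the way; the twist about C8-C5 (zero when flat) reads about 5° in the transition state, against about 20° at the start and about 40° at the end. N6-C3 turns as well on the way; at the saddle point the tilt about N6-C3, counted from flat, comes to about 25°; it is about 5° at the start and about 45° at the end.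

The energies close the account. The zero is the starting form, with gas-phase electronic energy. The climb to the saddle point costs a 16.8 kcal/mol barrier. A single starting conformer stands behind the barrier. The step ends 7.6 kcal/mol above its start, and the end form faces 9.2 kcal/mol for the reverse step. Only one of the two ways over the top was calculated.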